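`C[CH2:1]C.N[CH:7]=[N+:4]=[CH-:3]`

What does the barrier of this step come to in two kinds of calculation, where does it stand among its like, and what do I allow for on a next step of its class?

Two methyl groups sit on C1 of propane, an amino group sits on C7 of the partner, and the reaction as drawn is `C[CH2:1]C.N[CH:7]=[N+:4]=[CH-:3]>>C[CH:1](C)/[CH:3]=[N:4]\[CH2:7]N`. The steps of one class all share one pattern of changing bonds between the same elements; in this step a carbon-carbon bond forms, a carbon-hydrogen bond forms, a carbon-hydrogen bond breaks and a carbon-nitrogen double bond becomes a single bond; the members are steps that start from two molecules, taken from a public data set and computed anew. For the class it counts which bonds change and which of them share an atom, nothing else in the molecules; no member has more than 10 non-hydrogen atoms.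

Take the two molecules in turn. Propane offers its middle carbon, C1, which carries the two methyl groups and two hydrogens, one of them H1. The partner is a chain of three heavy atoms, C3, N4 and C7, joined by two double bonds. C3 bears one hydrogen and a formal negative charge, N4 bears a formal positive charge, and C7 bears one hydrogen beside its amino group. Now the changes: C1-H1 breaks, and C1-C3 forms, joining the propane carbon to the end of the chain with the negative charge. H1 goes to the opposite end of the chain: C7-H1 forms, and C7-N4 drops to a single bond. In the product, C1 bears C3 in the place of H1, C7 bears two hydrogens and its amino group, and no atom carries a formal charge.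

Gas phase, electronic energies, barriers from the separated molecules; the geometries come from B3LYP-D3(BJ)/def2-SVP. From B3LYP/def2-SVP to B3LYP-D3(BJ)/def2-SVP this step's barrier goes from 44.7 kcal/mol to 39.1 kcal/mol: by -5.6 kcal/mol. Of its class 78 steps are computed alike: for them that move has a median of -5.6 kcal/mol, and eight of ten lie between -7.5 kcal/mol and -4.2 kcal/mol: this step lies inside that span. Take the barrier at B3LYP/def2-SVP of a next step computed alike and add the median of its class; the barrier at B3LYP-D3(BJ)/def2-SVP should lie within 1.9 kcal/mol of that: the sum lay that near in eight of ten or more of the steps counted. This step's own barriers, 44.7 kcal/mol at B3LYP/def2-SVP and 39.1 kcal/mol at B3LYP-D3(BJ)/def2-SVP, differ by 5.6 kcal/mol; adding the median gives 39.1 kcal/mol and leaves 0.0 kcal/mol: within the allowance. This step belongs to the 78 steps counted.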